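`C[S:6]Cc1cccc(F)c1.CC(=O)[CH2:2][Br:8]`

Two atoms carry this case. The sulfur S6 bears a methyl group and a benzyl group, and the ring of that benzyl group has a fluorine meta to the benzylic carbon. The carbon C2 is a methylene carbon with Br8 on one side and the carbonyl carbon of an acetyl group on the other. The reaction as drawn is `C[S:6]Cc1cccc(F)c1.CC(=O)[CH2:2][Br:8]>>CC(=O)[CH2:2][S@+:6](C)Cc1cccc(F)c1.[Br-:8]`. The bond S6-C2 forms and the bond C2-Br8 breaks, which leaves a positively charged sulfur bearing three carbon groups, with bromide as a separate anion. As drawn, from left to right, this step is a bimolecular alkylation of a sulfide by an alkyl halide to a sulfonium salt.

From these structures alone, a forecaster formed an expectation for both the barrier and the reaction energy. The forecaster reasoned that the carbonyl group next to C2 would assist the breaking of C2-Br8. It thought the backside approach of sulfur to C2 would be easy. It expected the remote fluorine to reduce the nucleophilicity of sulfur only slightly. The forecaster judged bromide to be a good leaving group. It expected a barrier below that of a simple alkyl bromide. It also reasoned that a neutral nucleophile would have to build positive charge on sulfur, and that a real barrier would remain for this reason. For the energy of the whole step, the forecaster reasoned that making separate ions from two neutral molecules would cost energy. It thought the continuum would recover much of that cost. It expected the new carbon-sulfur bond to be reasonably strong and the lost carbon-bromine bond to be weak. The forecaster concluded that the products would lie above the reactants.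

For the numbers that follow, energies are given in electronic energy at ωB97M-V/def2-TZVP//B3LYP-D3(BJ)/ma-def2-SVP (with p functions on hydrogen) in a conductor-like polarizable continuum model of acetonitrile, unless something else is named, and a barrier is counted from the separated molecules; the geometries were optimised in that medium too. The calculation finds a barrier in electronic energy above the separated molecules at ωB97M-V/def2-TZVP//B3LYP-D3(BJ)/ma-def2-SVP (with p functions on hydrogen) in a conductor-like polarizable continuum model of acetonitrile that comes to 14.1 kcal/mol. The blind forecast of 21.0 kcal/mol for the barrier in electronic energy above the separated molecules at ωB97M-V/def2-TZVP//B3LYP-D3(BJ)/ma-def2-SVP (with p functions on hydrogen) in a conductor-like polarizable continuum model of acetonitrile lies 6.9 kcal/mol over the calculated value.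

This figure is one of several that describe the same saddle point, and the first choice to examine is the kind of energy. Including zero-point energy leaves a barrier in electronic energy with zero-point energy above the separated molecules at ωB97M-V/def2-TZVP//B3LYP-D3(BJ)/ma-def2-SVP (with p functions on hydrogen) in a conductor-like polarizable continuum model of acetonitrile that comes to 14.6 kcal/mol. Next in line is enthalpy, with a barrier in enthalpy above the separated molecules at ωB97M-V/def2-TZVP//B3LYP-D3(BJ)/ma-def2-SVP (with p functions on hydrogen) in a conductor-like polarizable continuum model of acetonitrile that comes to 14.8 kcal/mol. Passing to free energy yields a barrier in free energy (harmonic, 1 atm) above the separated molecules at ωB97M-V/def2-TZVP//B3LYP-D3(BJ)/ma-def2-SVP (with p functions on hydrogen) in a conductor-like polarizable continuum model of acetonitrile that comes to 27.1 kcal/mol. Going from electronic energy to free energy (harmonic, 1 atm) at B3LYP-D3(BJ)/ma-def2-SVP (with p functions on hydrogen) in a conductor-like polarizable continuum model of acetonitrile raises the barrier, counted from the separated molecules, by 13.0 kcal/mol.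

The treatment of low modes after Grimme gives each vibration an entropy between that of a harmonic oscillator and that of a free rotor, closer to the rotor the softer the vibration is, while zero-point energy and enthalpy stay harmonic. Under that treatment the calculation arrives at a barrier in free energy (low modes after Grimme, 1 atm) above the separated molecules at ωB97M-V/def2-TZVP//B3LYP-D3(BJ)/ma-def2-SVP (with p functions on hydrogen) in a conductor-like polarizable continuum model of acetonitrile that comes to 28.3 kcal/mol. A change of standard state gives a barrier in free energy (harmonic, 1 M) above the separated molecules at ωB97M-V/def2-TZVP//B3LYP-D3(BJ)/ma-def2-SVP (with p functions on hydrogen) in a conductor-like polarizable continuum model of acetonitrile that comes to 25.2 kcal/mol. With the low modes after Grimme, the same change gives a barrier in free energy (low modes after Grimme, 1 M) above the separated molecules at ωB97M-V/def2-TZVP//B3LYP-D3(BJ)/ma-def2-SVP (with p functions on hydrogen) in a conductor-like polarizable continuum model of acetonitrile that comes to 26.4 kcal/mol.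

Every count so far began at the separated molecules. The second possible zero is the complex that the two partners form. Counted from the complex of the two partners the barrier in electronic energy at B3LYP-D3(BJ)/ma-def2-SVP (with p functions on hydrogen) in a conductor-like polarizable continuum model of acetonitrile is 6.4 kcal/mol higher than counted from the separated molecules. The depth of the complex is no sharp number here: in a double-zeta basis close partners borrow each other's basis functions, and that lowers both the complex and the transition state by a few kcal/mol against the separated molecules. Each kind of energy can be counted from this zero as well. The calculation returns a barrier in electronic energy above the complex of the two partners at ωB97M-V/def2-TZVP//B3LYP-D3(BJ)/ma-def2-SVP (with p functions on hydrogen) in a conductor-like polarizable continuum model of acetonitrile that comes to 19.4 kcal/mol. The count from the same complex also yields a barrier in free energy (harmonic, 1 atm) above the complex of the two partners at ωB97M-V/def2-TZVP//B3LYP-D3(BJ)/ma-def2-SVP (with p functions on hydrogen) in a conductor-like polarizable continuum model of acetonitrile that comes to 22.2 kcal/mol. Grimme's treatment of the low modes gives a barrier in free energy (low modes after Grimme, 1 atm) above the complex of the two partners at ωB97M-V/def2-TZVP//B3LYP-D3(BJ)/ma-def2-SVP (with p functions on hydrogen) in a conductor-like polarizable continuum model of acetonitrile that comes to 20.6 kcal/mol.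

What remains is where the step leads. The two sides show a -7.4 kcal/mol reaction energy in electronic energy between the separate, relaxed molecules of the two sides at ωB97M-V/def2-TZVP//B3LYP-D3(BJ)/ma-def2-SVP (with p functions on hydrogen) in a conductor-like polarizable continuum model of acetonitrile. The path has a -9.1 kcal/mol reaction energy in electronic energy between the minima at the two ends of the path at ωB97M-V/def2-TZVP//B3LYP-D3(BJ)/ma-def2-SVP (with p functions on hydrogen) in a conductor-like polarizable continuum model of acetonitrile. The geometry method assigns a -8.7 kcal/mol reaction energy in electronic energy between the minima at the two ends of the path at B3LYP-D3(BJ)/ma-def2-SVP (with p functions on hydrogen) in a conductor-like polarizable continuum model of acetonitrile. The blind forecast of 4.0 kcal/mol for the reaction energy in electronic energy between the separate, relaxed molecules of the two sides at ωB97M-V/def2-TZVP//B3LYP-D3(BJ)/ma-def2-SVP (with p functions on hydrogen) in a conductor-like polarizable continuum model of acetonitrile lies 11.4 kcal/mol over the calculated value.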